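`COC(OC)[C@@:5]1(C)[CH:4]=[CH:6][CH2:1][S:7]1(=O)=O`

In this case the reacting atoms all sit in one ring, and the groups around them differ from one side of S7 to the other. C5 carries a methyl group and a dimethoxymethyl group, and it is bonded to S7 and to C4. C1 is a methylene carbon with two hydrogens, bonded to S7 and to C6. S7 bears two oxygens besides these two carbons. C4 and C6 each bear one hydrogen, and they are joined by the one double bond of the ring. The reaction as drawn is `COC(OC)[C@@:5]1(C)[CH:4]=[CH:6][CH2:1][S:7]1(=O)=O>>COC(OC)/[C:5](C)=[CH:4]/[CH:6]=[CH2:1].O=[S:7]=O`. The ring has five members, four carbons and one sulfur.

As drawn, from left to right, this step is a cheletropic loss of sulfur dioxide from a 3-sulfolene to a diene.

Two bonds break, C5-S7 and C1-S7, and no bond forms. In the drawn structures C5-C4 rises to a double bond, C6-C1 rises to a double bond, and C4-C6 drops to a single bond. The methyl and dimethoxymethyl groups stay on C5, and C1 becomes the methylene end of the diene.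

In the forecaster's view the two carbon-sulfur bonds would be unequal. The forecaster reasoned that a bond from sulfur to a fully substituted carbon would be weaker than one to a methylene carbon. It expected developing radical or allylic character at C5 to be stabilised by the groups on that carbon. The forecaster concluded that C5-S7 would lengthen ahead of C1-S7. It expected a single transition state, with the second bond following and no intermediate between. The forecaster pictured both carbon-sulfur contacts partly intact at that transition state and the diene only partly formed, so it expected the transition state to be central. The forecaster judged the height from the unsubstituted parent ring, and it expected the substitution at C5 to lower the barrier slightly by weakening that bond. It thought the dimethoxymethyl group would do little electronically.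

Now the path itself, from the reactant end onward. For what follows, energies are given in electronic energy at B3LYP-D3(BJ)/def2-SVP in the gas phase, unless something else is named, and a barrier is counted from the minimum at the reactant end of the path. The charges are IAO charges and the bond orders are of Wiberg's kind, in the IAO basis. What there is to look at along the path is the pair of contacts to S7, each with its length and its bond order. On the climb, both can be read side by side: at 24% of the stretch of the path in which the bonds change the electronic energy at B3LYP-D3(BJ)/def2-SVP in the gas phase is 10.9 kcal/mol above the minimum at the reactant end of the path, with C5-S7 at 2.21 Å (bond order 0.49), C1-S7 at 1.96 Å (0.65).

Do the two bonds change together or one after the other? C5-S7 is half changed at 40% of the stretch of the path in which the bonds change, and C1-S7 is half changed at 50% of that stretch. As to their sequence, the blind forecast that C5-S7 would change before C1-S7 along the path has the numbers leaning in its favour: they put C5-S7 ahead, though not by enough on every measure for a firm call.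

Where on this stretch does the transition state lie? The transition state comes at 50% of the stretch of the path in which the bonds change. On that placing, the blind forecast that the transition state would be central holds: judged by how far the bond changes have come, the transition state is central. And how high is it? The climb to that saddle point comes out as a barrier of 17.4 kcal/mol in electronic energy above the minimum at the reactant end of the path at B3LYP-D3(BJ)/def2-SVP in the gas phase. Beside it stands a barrier of 31.1 kcal/mol in electronic energy above the minimum at the reactant end of the path at ωB97M-V/def2-TZVP//B3LYP-D3(BJ)/def2-SVP in the gas phase. The blind forecast of 32.0 kcal/mol for the barrier in electronic energy above the minimum at the reactant end of the path at B3LYP-D3(BJ)/def2-SVP in the gas phase lies 14.6 kcal/mol over the calculated value.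

What of the course of the path as a whole? The blind forecast that the path would run in one stage holds: along the path the bonds change in one stage.

Past the saddle point, the same two contacts can be read again: at 98% of the stretch of the path in which the bonds change the electronic energy at B3LYP-D3(BJ)/def2-SVP in the gas phase is 6.8 kcal/mol above the minimum at the reactant end of the path, with C5-S7 at 2.83 Å (bond order 0.05), C1-S7 at 2.84 Å (0.07). At 98% of that stretch the path is not yet at its end: the energy there lies 7.7 kcal/mol above the minimum at the product end of the path. The calculation gives a -0.9 kcal/mol reaction energy in electronic energy between the minima at the two ends of the path at B3LYP-D3(BJ)/def2-SVP in the gas phase. This step's reaction energy is better taken from ωB97M-V/def2-TZVP, which on the same geometries gives +10.2 kcal/mol. In electronic energy the step is therefore uphill, not downhill.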